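`N[C:7](O)=[O:4].C[C:3](C)=[CH2:6]`

What happens when carbamic acid meets isobutene, and how high is the barrier of that step?

The ring of atoms in which the bonds change holds four atoms at the saddle point, labelled C3, C7, O4 and C6 in the reaction as drawn: `N[C:7](O)=[O:4].C[C:3](C)=[CH2:6]>>C[C:3]1(C)[C:7](N)(O)[O:4][CH2:6]1`. In this step, as in every member of its class, a carbon-carbon bond forms, a carbon-oxygen bond forms, a carbon-carbon double bond becomes a single bond and a carbon-oxygen double bond becomes a single bond; the members are steps that start from two molecules, all from a public data set and recomputed here. The sorting looks at the changing bonds and at which of them share an atom, at nothing beyond in the molecules; the members hold up to 10 non-hydrogen atoms.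

One partner, `N[C:7](=[O:4])O`, is carbamic acid. Its carbon C7 bears an amino group and a hydroxyl group, and a double bond joins it to O4. The other partner, `[CH2:6]=[C:3](C)C`, is isobutene. Its carbon C3 bears two methyl groups, and a double bond joins it to C6, a methylene end that bears two hydrogens. The new bond C3-C7 links the methyl-bearing alkene carbon to the acid's carbon, and the new bond C6-O4 links the methylene end to the oxygen of the acid's double bond. C3-C6 drops to a single bond, and C7-O4 drops to a single bond. The product, `C[C:3]1(C)[CH2:6][O:4][C:7]1(N)O`, holds a new ring of four atoms, three carbons and one oxygen. In it C7 bears the amino group and the hydroxyl group, C3 the two methyl groups, O4 two carbons, and C6 its two hydrogens.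

Measured from the separated molecules, the two barriers share one level, B3LYP-D3(BJ)/def2-SVP in the gas phase, which also gave geometries and harmonic frequencies; in this class two molecules meet at the saddle point. The zero-point energy is the vibrational energy left at absolute zero; the saddle point's share less the starting point's is added to the electronic barrier. In electronic energy the barrier is 64.8 kcal/mol, with zero-point energy 65.2 kcal/mol: this step's correction comes to +0.4 kcal/mol. 181 steps counted for the class: a median correction of +1.0 kcal/mol, four in five between +0.1 kcal/mol and +2.0 kcal/mol; this step's correction lies inside that range. A margin of 1.0 kcal/mol around the electronic barrier plus 1.0 kcal/mol took in at least four in five of these steps: keep it for a further step. Here: 65.8 kcal/mol by the sum, 65.2 kcal/mol by the calculation: 0.6 kcal/mol apart, inside the margin.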